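Begin at the reactant end of the path, before any bond has started to change. Write the whole step down, left side and right side: `[CH:7]#[CH:8].Clc1cccc(O[BH:9]Oc2cccc(Cl)c2)c1>>Clc1cccc(O[B:9](Oc2cccc(Cl)c2)[CH:7]=[CH2:8])c1`. The step drawn here, read from left to right, is a hydroboration of an alkyne by a free monomeric borane, boron and hydrogen adding to one side over four centres.

What do you have on the left? The small partner is ethyne, `[CH:7]#[CH:8]`: two carbons, C7 and C8, joined by a triple bond, each carrying one hydrogen and nothing else. The other partner is `Clc1cccc(O[BH:9]Oc2cccc(Cl)c2)c1`. Its centre is the boron atom B9, and B9 carries three things: the hydrogen H9 and two oxygen atoms. Each oxygen leads on to a ring of six carbons, and each of those rings bears one chlorine, meta to the oxygen. The two arms on boron are alike as drawn.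

Which bonds have to change? Go through the two sides atom by atom. On the right, B9 is joined to C7, and C7-B9 is a new bond. H9 now stands on the other carbon, and C8-H9 is a new bond as well. B9-H9 breaks. That makes two bonds that form and one that breaks, among the four atoms C7, C8, B9 and H9. C7-C8 is drawn as a triple bond on the left and as a double bond on the right.

What stands at the reacting atoms? On B9 you find the two oxygens of the chlorophenoxy groups, and they stay on boron from one side of the arrow to the other. On C7 and on C8 you find one hydrogen each, and no other group. Ethyne carries the same atom at both ends, so its two carbons differ by their labels alone. Neither chlorine is attached to a reacting atom.

And the right side? It is `[CH2:8]=[CH:7][B:9](Oc1cccc(Cl)c1)Oc1cccc(Cl)c1`. B9 carries C7 and the same two oxygens, so boron again has three neighbours. C7 keeps its own hydrogen and has boron beside it. C8 carries its own hydrogen and the former H9, which makes it a methylene end.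

At B3LYP-D3(BJ)/def2-SVP in the gas phase: electronic energies, counted from the complex of the two partners; a bond's progress is the share made of its change in Wiberg bond order between the path's two ends. 26.7 kcal/mol is the barrier, -49.6 kcal/mol the reaction energy. The saddle point in numbers: C7-B9 1.76 Å (bond order 0.56), C8-H9 1.76 Å (bond order 0.16) and B9-H9 1.26 Å (bond order 0.71). There the three forming and breaking bonds have come 32% of their way on the mean; in its class, 92 steps computed alike, the median is 28% and eight of ten lie between 21% and 34%: this step lies inside that span. These steps split at their median reaction energy, -48.9 kcal/mol: the more downhill half has its saddle points at a median of 26%, the other half at 29%: 3 points apart, the more downhill half the less far along, but step by step the tie is weak (a correlation of +0.27 between reaction energy and progress; under +0.50): in this class the two halves do not part clearly; this step is of the more downhill half. Taken class by class, 167 classes computed alike: the classes' saddle points lie at a median of 26% in the third with the most downhill median reaction energies (-107.9 kcal/mol to -35.0 kcal/mol), 39% in the middle third, 51% in the third at the uphill end (-7.8 kcal/mol to +38.4 kcal/mol); this step's class, at -48.9 kcal/mol, belongs to the first third; for related steps textbooks know this direction, the more downhill the earlier the saddle point, as the Hammond postulate. Eight of ten or more of the steps of this step's class keep within 7 points of its median; allow for as much on a next step of the class.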